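In `C[C:6](C)=[S+:9][O-:2].C[C:5]#[C:8]c1ccc(F)cc1>>C[C:6]1(C)[S:9][O:2][C:5](C)=[C:8]1c1ccc(F)cc1`, two bonds have to be made, C6-C8 and O2-C5, while C6-S9 drops to a single bond and C8-C5 drops from a triple to a double bond. The step drawn here, read from left to right, is a 1,3-dipolar cycloaddition of a sulfine (a thiocarbonyl oxide) to an alkyne.

The sulfine `C[C:6](C)=[S+:9][O-:2]` presents three atoms in a row. C6 is double-bonded to S9, which carries the formal positive charge, and S9 is singly bonded to O2, which carries the formal negative charge. C6 bears two methyl groups and no hydrogen. The two outer atoms of this chain, C6 and O2, each take up one new bond; S9 takes up none and remains attached to both of its neighbours. The S9-O2 link is drawn as a single bond on both sides of the reaction, and none of the bonds between the reacting atoms breaks as drawn.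

The alkyne `C[C:5]#[C:8]c1ccc(F)cc1` offers the triple bond between C5 and C8. C5 bears a methyl group. C8 bears a phenyl ring with a fluorine atom para to the alkyne. The two alkyne carbons therefore carry different groups, and the drawing fixes how the partners meet: the aryl-bearing C8 bonds to the dimethyl-substituted C6, and the methyl-bearing C5 bonds to O2.

The product `C[C:5]1=[C:8](c2ccc(F)cc2)[C:6](C)(C)[S:9][O:2]1` is a neutral ring of five atoms, which runs C6, S9, O2, C5, C8 and back to C6. The formal charges of the sulfine are gone. C6 is now a saturated carbon that holds its two methyl groups and is bonded to S9 and C8. S9 has single bonds to C6 and O2, and O2 links S9 to C5. The double bond between C5 and C8 lies within the ring, with the methyl group still on C5 and the fluorophenyl ring still on C8. The fluorophenyl-bearing ring carbon thus stands next to the dimethyl-substituted carbon, and the methyl-bearing ring carbon stands next to oxygen.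

At the saddle point the reacting atoms C6, S9, O2, C5 and C8 form a ring of five atoms. A path followed from that saddle point runs down to the complex of the two partners on one side and to the ring product on the other.

Energies are electronic, at B3LYP-D3(BJ)/def2-SVP in the gas phase, counted from the complex of the two partners; how far a bond has come means the share made of its change in Wiberg bond order between the path's two ends. The step has a barrier of 24.1 kcal/mol and a reaction energy of -44.7 kcal/mol. The saddle point has C6-C8 at 2.37 Å (bond order 0.28) and O2-C5 at 2.00 Å (bond order 0.36). There the two forming bonds have come 31% of their way on the mean; in its class, 405 steps computed alike, the median is 30% and eight of ten lie between 28% and 31%: this step lies at the upper edge of that span, within a point of its end. Halved at the median of their reaction energies, -57.5 kcal/mol, these steps show a median of 29% at the saddle points of the more downhill half and of 30% in the other half: within a point of each other: in this class the two halves do not part; this step is of the less downhill half. Three classes, computed alike and ordered by their median reaction energies, each with that median and, behind it, the median of how far the bonds have come at its saddle points: this step's own class, 405 steps: -57.5 kcal/mol, 30%; 43 steps of the kind a retro-Diels-Alder loss of an alkene from a bicyclooctadiene to an arene: -10.3 kcal/mol, 50%; 509 steps of the kind a Cope rearrangement: -2.0 kcal/mol, 49%. In this step's class the bonds have come within 2 points of the class's median in eight of ten or more of the steps: so much to allow for on a next step of the class. Oxidised sulfur needs a larger basis than def2-SVP. On the same geometries the more reliable ωB97M-V/def2-TZVP gives this step a barrier of 31.4 kcal/mol and a reaction energy of -38.8 kcal/mol. At ωB97M-V/def2-TZVP the median reaction energy for this step's class would be about -50 kcal/mol in place of -57.5 kcal/mol.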